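`CC(C)Cc1cc[c:9]([O:7]/[CH:3]=[N:5]/C)nc1`

A: Start with the groups. C9 is a pyridine ring carbon next to the ring nitrogen, and it carries O7. O7 is bonded to C3, which has one hydrogen and a double bond to N5, and N5 bears a methyl group. An isobutyl group sits on the ring carbon opposite C9.

B: What changes?

A: As drawn, the step is `CC(C)Cc1cc[c:9]([O:7]/[CH:3]=[N:5]/C)nc1>>CC(C)Cc1cc[c:9]([N:5](C)[CH:3]=[O:7])nc1`. C9-N5 forms and C9-O7 breaks, while O7-C3 rises to a double bond and C3-N5 drops to a single bond.

A: As drawn, from left to right, this step is a Chapman rearrangement.

B: How high should the barrier be, judging from the structures?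

A: The forecaster pictured a tight ring through C9, O7, C3 and N5 at the saddle point. It expected that arrangement to be costly, with N5 only a moderate nucleophile. It reasoned that the ring nitrogen beside C9 would take up the negative charge building on the ring, and that this should lower the barrier.

B: And the energy of the whole step?

A: The forecaster expected a clearly downhill step. It reasoned that the carbonyl at C3 would be a stronger bond and that the N5 lone pair would delocalize into it. It thought that N5 on the ring would also gain conjugation.

B: Then to the calculation. What is the convention?

A: Unless something else is named, barriers are counted from the reactant at its lowest located minimum and given in electronic energy, in the gas phase, at ωB97M-V/def2-TZVP//B3LYP-D3(BJ)/def2-SVP.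

B: And the barrier itself?

A: The calculation arrives at a barrier of 40.6 kcal/mol in electronic energy above the reactant at its lowest located minimum at ωB97M-V/def2-TZVP//B3LYP-D3(BJ)/def2-SVP in the gas phase. The blind forecast of 33.0 kcal/mol for the barrier in electronic energy above the reactant at its lowest located minimum at ωB97M-V/def2-TZVP//B3LYP-D3(BJ)/def2-SVP in the gas phase lies 7.6 kcal/mol under the calculated value.

B: What do the other kinds of energy give?

A: Next in line comes a barrier of 38.8 kcal/mol in electronic energy with zero-point energy above the reactant at its lowest located minimum at ωB97M-V/def2-TZVP//B3LYP-D3(BJ)/def2-SVP in the gas phase. Enthalpy gives a barrier of 38.8 kcal/mol in enthalpy above the reactant at its lowest located minimum at ωB97M-V/def2-TZVP//B3LYP-D3(BJ)/def2-SVP in the gas phase. Free energy gives a barrier of 39.1 kcal/mol in free energy (harmonic, 1 atm) above the reactant at its lowest located minimum at ωB97M-V/def2-TZVP//B3LYP-D3(BJ)/def2-SVP in the gas phase.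

B: What is the treatment of low modes after Grimme?

A: Each vibration's entropy lies between that of a harmonic oscillator and that of a free rotor, the softer vibrations closer to the rotor, while zero-point energy and enthalpy stay harmonic. That treatment yields a barrier of 39.0 kcal/mol in free energy (low modes after Grimme, 1 atm) above the reactant at its lowest located minimum at ωB97M-V/def2-TZVP//B3LYP-D3(BJ)/def2-SVP in the gas phase. Changing the standard state brings a barrier of 39.1 kcal/mol in free energy (harmonic, 1 M) above the reactant at its lowest located minimum at ωB97M-V/def2-TZVP//B3LYP-D3(BJ)/def2-SVP in the gas phase and a barrier of 39.0 kcal/mol in free energy (low modes after Grimme, 1 M) above the reactant at its lowest located minimum at ωB97M-V/def2-TZVP//B3LYP-D3(BJ)/def2-SVP in the gas phase.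

B: What do other levels give?

A: With the saddle point and the minima on both sides kept as optimised at B3LYP-D3(BJ)/def2-SVP, the barrier in electronic energy above the reactant at its lowest located minimum in the gas phase comes to 40.6 kcal/mol at B3LYP-D3(BJ)/def2-SVP, 40.7 kcal/mol at B3LYP-D3(BJ)/6-31G(d), 44.7 kcal/mol at M06-2X/6-31G(d), 40.7 kcal/mol at ωB97X-D/6-311+G(d,p) and 40.6 kcal/mol at ωB97M-V/def2-TZVP.

B: And against the level of the geometries?

A: With B3LYP-D3(BJ)/def2-SVP as the reference, M06-2X/6-31G(d)//B3LYP-D3(BJ)/def2-SVP gives a barrier, counted from the reactant at its lowest located minimum, that is 4.1 kcal/mol higher, in electronic energy in the gas phase. Then, with B3LYP-D3(BJ)/def2-SVP as the reference, B3LYP-D3(BJ)/6-31G(d)//B3LYP-D3(BJ)/def2-SVP moves the barrier, counted from the reactant at its lowest located minimum, by no more than 0.1 kcal/mol, in electronic energy in the gas phase: the two values count as about the same. Finally, with B3LYP-D3(BJ)/def2-SVP as the reference, ωB97X-D/6-311+G(d,p)//B3LYP-D3(BJ)/def2-SVP moves the barrier, counted from the reactant at its lowest located minimum, by no more than 0.1 kcal/mol, in electronic energy in the gas phase: the two values count as about the same.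

B: Where does the step lead?

A: The path ends with a -20.9 kcal/mol reaction energy in electronic energy between the minima at the two ends of the path at ωB97M-V/def2-TZVP//B3LYP-D3(BJ)/def2-SVP in the gas phase. The geometry's own level has a -24.9 kcal/mol reaction energy in electronic energy between the minima at the two ends of the path at B3LYP-D3(BJ)/def2-SVP in the gas phase. A further figure is a -22.1 kcal/mol reaction energy in electronic energy between the reactant and the product, each at its lowest located minimum at ωB97M-V/def2-TZVP//B3LYP-D3(BJ)/def2-SVP in the gas phase. The blind forecast of -18.0 kcal/mol for the reaction energy in electronic energy between the reactant and the product, each at its lowest located minimum at ωB97M-V/def2-TZVP//B3LYP-D3(BJ)/def2-SVP in the gas phase lies 4.1 kcal/mol over the calculated value.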